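A chlorinated aromatic ring on the carbonyl carbon and a ring nitrogen flanked by a methylene and a methyl-bearing methine stand at the axis of `[C:3](=[O:4])([N:5]1[CH2:1]Cc2c(nn[nH]2)[C@H:2]1C)[c:6]1c(Cl)c(ccc1)C(F)(F)F`, compound P. An isopropyl group on the carbonyl carbon and the nitrogen of an azetidine stand at the axis of `[CH2:11]1[N:10]([C:8]([CH:9](C)[CH3:7])=[O:13])[CH2:12]C21CC(C2)NC(=O)c1onc(-c2ccccc2)c1`, compound Q. Each shows a turn about the carbon-nitrogen bond in a tertiary amide. At both axes the carbonyl carbon holds an oxygen, a carbon substituent and a ring nitrogen, and that nitrogen carries no hydrogen, with its remaining bonds running into a single ring. The geometries and energies were computed with the neural network potential OrbMol v2. The drawings part at each end of the axis. On the carbon side, C6 is an aromatic ring atom whose neighbour bears chlorine, with a trifluoromethyl group at the next position along the ring, whereas C9 is a saturated methine bearing C7 and another methyl group. On the nitrogen side, C1 and C2 are different carbons, a methylene and a stereogenic methine, whereas C11 and C12 are both methylenes of the azetidine, each bonded to the same spiro carbon.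

Compound P is taken up here, with the carbonyl oxygen as the atom to watch. The side of O4 of compound P is held by C1 at the outset and by C2 at the finish. At the top C3-N5 of compound P comes to 1.44 Å; it is 1.36 Å at the outset and 1.36 Å at the finish. C3-C6 of compound P turns as well on the way. Barriers start from the first minimum, in gas-phase electronic energy. The path crosses a 20.0 kcal/mol barrier for compound P. Each barrier comes from one starting conformer only. The end of compound P lies at 0.7 kcal/mol against the start, which counts as level. OrbMol v2 approximates ωB97M-V with def2-TZVPD.

In compound Q the azetidine methylenes are the atoms to watch. C12 and C11 of compound Q trade places: C12 is on the side of O13 at the outset, C11 at the finish. The drawing makes C12 and C11 of compound Q diastereotopic, one cis and one trans to the amide NH on the cyclobutane: the two ends are distinct rotamers. C8-N10 of compound Q moves from 1.35 Å through 1.44 Å at the top to 1.36 Å. At the top the torsion O13-C8-N10-C11 of compound Q comes to 51°; it is about 160° at the outset and about -15° at the finish. The dihedral angle O13-C8-N10-C12 of compound Q reads -51° at the top, against about 15° at the outset and about -155° at the finish. At the top both groups on N10 of compound Q lean toward O13, one on each face of the carbonyl plane. The total of the bond angles around N10 of compound Q moves from 353° through about 320° at the top to 352°. C8-O13 of compound Q reads 1.20 Å at the top, against 1.22 Å at the outset and 1.22 Å at the finish. A turn about C9-C8 of compound Q comes with the motion. At the top the dihedral angle C7-C9-C8-O13 of compound Q comes to -9°; it is about -75° at the outset and about 85° at the finish. The ascent amounts to a 13.7 kcal/mol barrier for compound Q. The step of compound Q ends 2.4 kcal/mol above its start, and 11.3 kcal/mol for the reverse step of compound Q completes the account. Each molecule has one computed transition state here, and more may exist.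

Set side by side, the ascents carry an aromatic ring at C3 and an isopropyl group at C8. Compound Q passes over a barrier 6.3 kcal/mol lower than that of compound P. Away from the axis, the ring of compound P is fused to a triazole, while the azetidine of compound Q is spiro-joined to a cyclobutane bearing a secondary amide that leads to a phenyl-substituted isoxazole. The molecules differ in more than the groups next to the axis.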